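`CC(C)[C:6](C)=[C:5]=O.FC(F)C[CH:8]=[O:9]>>CC(C)[C@@:6]1(C)[C:5](=O)[O:9][C@H:8]1CC(F)F`

`CC(C)[C:6](C)=[C:5]=O.FC[CH:8]=[O:9]>>CC(C)[C@@:6]1(C)[C:5](=O)[O:9][C@H:8]1CF`

The two reactions shown share their class: either one, taken from left to right as drawn, is a [2+2] cycloaddition of a ketene with a carbonyl compound to a beta-lactone.

The ketene on the left-hand side is one and the same molecule for the difluoromethyl member and the fluoro member: C5 carries an oxygen atom and is doubly bonded to C6, and C6 bears a methyl and an isopropyl group. Beside it stands an aldehyde, with C8 doubly bonded to O9. The right-hand side of each reaction is a single molecule, a beta-lactone. It holds a four-membered ring. The ring atoms are C6, C5, O9 and C8. Two bonds form in both members: C6-C8 joins the substituted ketene carbon to the aldehyde carbon, and C5-O9 joins the central ketene carbon to the aldehyde oxygen. C6-C5 drops to a single bond, and C8-O9 drops to a single bond. The one changed group belongs to the aldehyde partner. In both members C8 bears a methylene carbon. In the difluoromethyl member that methylene carbon carries the difluoromethyl group; in the fluoro member it carries a fluorine atom. On both sides of each reaction the changed group sits further off, one carbon removed from C8.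

The four reaction energies are electronic energies, computed at B3LYP-D3(BJ)/def2-SVP; the structures of reactants and products were optimised once, in the gas phase, and both media use them; either member's reaction energy is a difference between the separate, relaxed molecules of the two sides: right-hand side less left-hand side; lower means more negative or less positive, and a lower member is named only where the two differ by more than 1.0 kcal/mol.

The reaction energies in the gas phase are -35.8 kcal/mol (the difluoromethyl member) and -37.3 kcal/mol (the fluoro member): a difference of 1.5 kcal/mol, and the fluoro member lies lower.

The difluoromethyl member has a reaction energy of -35.6 kcal/mol in a conductor-like polarizable continuum model of toluene, the fluoro member one of -37.2 kcal/mol; the fluoro member's reaction energy is the lower of the two, by 1.6 kcal/mol.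

Run the fluoro member's reaction forwards and the difluoromethyl member's backwards, on paper: the energy of that exchange is the fluoro member's reaction energy less the difluoromethyl member's.

The difluoromethyl member's reaction energy shifts by +0.2 kcal/mol between the gas phase and the conductor-like model of toluene; the fluoro member's shifts by +0.1 kcal/mol; the difference was -1.5 kcal/mol and becomes -1.6 kcal/mol: a change of 0.1 kcal/mol.

For 461 pairs from 357 reactions of the class, 0.2 kcal/mol is the median size of a difference's change, 0.2 kcal/mol that of a reaction energy's shift; in eight pairs out of ten the change is 0.4 kcal/mol or less; for the 393 pairs that can be ranked in the gas phase, the ranking in the conductor-like model of toluene is the same in 387, reversed in none and too close to call in 6; that count includes this pair.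

If the pair is a new one of this class, the difference in the gas phase serves as the estimate in the conductor-like model of toluene, to within 0.4 kcal/mol eight times out of ten; of the 393 ranked pairs the ranking survives in 387; here the difference is no steadier than a single reaction energy, whose median shift is 0.2 kcal/mol against 0.2 kcal/mol; agreement between the two settings is counted; the accuracy of the continuum model is a separate matter.

Held against that rule, this pair's difference changes by 0.1 kcal/mol, within the rule's 0.4 kcal/mol; and the fluoro member keeps the lower reaction energy from the gas phase to the conductor-like model of toluene.

How often such an estimate holds was counted on some computed cases of the class; for further cases it may hold less often.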